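`Br[C:7]([CH:2]=[CH2:8])=[CH2:1].FC(F)(F)[CH:3]=[O:9]`

Question: what does the exchange of a methyl group for a trifluoromethyl group on C3 do to the barrier of this ring-forming addition, and what differs at the two transition states?

Start from the drawn structures. The diene `[CH2:8]=[CH:2][C:7](=[CH2:1])Br` is common to both members; its bromine sits on C7, next to the terminus C1. The trifluoromethyl member uses the aldehyde `[O:9]=[CH:3]C(F)(F)F`, the methyl member uses `C[CH:3]=[O:9]`. The varied group stands on C3, an atom that itself gains a bond. C8-C3 forms and C1-O9 forms, and the product, `FC(F)(F)[C@H]1CC=C(Br)CO1` or `C[C@H]1CC=C(Br)CO1`, is a six-membered ring with one oxygen. Both paths are endo.

The forecaster reasoned that the diene would supply the occupied orbital and the carbonyl group the empty one. It reasoned that the height of that empty orbital should decide the barrier. A methyl group was thought to raise this orbital slightly. The forecaster argued that the trifluoromethyl group would pull the orbital down and make C3 a stronger electrophile toward C8. The bromine was expected to leave the comparison untouched. The forecaster therefore expected the trifluoromethyl member to have the lower barrier, by a clear margin.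

For all energies below, the level is ωB97M-V/def2-TZVP//B3LYP-D3(BJ)/def2-SVP in the gas phase and the energies are given in electronic energy, unless something else is named; a barrier is counted from the separated molecules. On the order of the two members: the blind forecast that the trifluoromethyl member would have the lower barrier holds: the barrier in electronic energy above the separated molecules at ωB97M-V/def2-TZVP//B3LYP-D3(BJ)/def2-SVP in the gas phase for the trifluoromethyl member, 18.7 kcal/mol, is lower than that for the methyl member, 27.5 kcal/mol. As the calculation has it, the barrier in electronic energy above the separated molecules at ωB97M-V/def2-TZVP//B3LYP-D3(BJ)/def2-SVP in the gas phase of the trifluoromethyl member lies 8.8 kcal/mol below that of the methyl member. Regarding the size of that gap, the blind forecast of 5.0 kcal/mol for the gap by which the trifluoromethyl member would lie below the other, both barriers taken in electronic energy above the separated molecules at ωB97M-V/def2-TZVP//B3LYP-D3(BJ)/def2-SVP in the gas phase, came out 3.8 kcal/mol too small.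

Now the transition states, each a ring of six reacting atoms. Here by bond order is meant the Wiberg bond order in the IAO basis, at B3LYP-D3(BJ)/def2-SVP. The bond at the substituted carbon is C8-C3, and the optimised structures find that the two members are about the same in the C8-C3 distance and the mean share of their change in bond order that the two forming bonds have made, all at the transition state. The other new bond is C1-O9, where C1-O9 at the transition state of the trifluoromethyl member, 2.10 Å, is longer than that bond at the transition state of the methyl member, 1.99 Å. On the evenness of the bond changes, the synchronicity at the transition state of the methyl member, 0.93, is larger than that at the transition state of the trifluoromethyl member, 0.83. At the end of the step, the reaction energy in electronic energy between the separate, relaxed molecules of the two sides at ωB97M-V/def2-TZVP//B3LYP-D3(BJ)/def2-SVP in the gas phase for the trifluoromethyl member, -36.5 kcal/mol, is lower than that for the methyl member, -28.2 kcal/mol. At the level of the geometries themselves, the barrier in electronic energy above the separated molecules at B3LYP-D3(BJ)/def2-SVP in the gas phase for the methyl member, 22.0 kcal/mol, is higher than that for the trifluoromethyl member, 12.7 kcal/mol.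

Which C1-O9 distance goes with the lower barrier?

In this pair the lower barrier in electronic energy above the separated molecules at ωB97M-V/def2-TZVP//B3LYP-D3(BJ)/def2-SVP in the gas phase goes with the longer C1-O9 distance at the transition state.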